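I start with what the forecaster could see. It had the drawn structures and the list of bonds that change. It had no energy, no length and no charge from the calculation. The step as drawn is `CC(C[CH2:9][CH:3](C)[NH2:4])[N:1]=[O:7]>>CC1C[CH2:9][N:1]1[OH:7].[H]/[N:4]=[CH:3]\C`.

I read the left side first. A nitroso group, N1 double-bonded to O7, stands on one carbon of a chain. An amine, N4, stands on C3. C3 is joined to C9. On the right I find a ring of four atoms that holds N1 and C9. O7 now carries the former H4. Beside that ring stands a small imine. Two bonds form: C9-N1 and O7-H4. Two break: C3-C9 and N4-H4. C3-N4 rises to a double bond. N1-O7 drops to a single bond.

The forecaster pictured a group transfer of the ene type through a ring of six atoms. The forecaster reasoned that the nitroso group would accept a bond at each end. The forecaster argued that a saturated carbon would have to migrate with its bonding pair while a four-membered ring closes at N1. It judged that this would be far more demanding than an ordinary ene reaction. The forecaster thought the methyl group on C3 and the lone pair on N4 would help, but that neither would remove the cost of sigma-bond migration. The barrier was expected to rest on that cost. The hydrogen transfer was expected to be the easier part, with O7-H4 stretched but clearly bonding. C9-N1 was expected to be the hard part and should still be long. The forecaster reasoned that one change would be advanced while the other would lag. A transition state central between reactant and product was expected.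

I take the height of the step now. The level is ωB97M-V/def2-TZVP//B3LYP-D3(BJ)/def2-SVP in the gas phase and the energies are given in electronic energy, unless something else is named; a barrier is counted from the minimum at the reactant end of the path. For this step, the barrier in electronic energy above the minimum at the reactant end of the path in the gas phase, always with the saddle point and the minima on both sides as optimised at B3LYP-D3(BJ)/def2-SVP, comes to 65.4 kcal/mol at B3LYP-D3(BJ)/def2-SVP, 75.4 kcal/mol at M06-2X/def2-TZVP and 75.4 kcal/mol at ωB97M-V/def2-TZVP. The blind forecast of 45.0 kcal/mol for the barrier in electronic energy above the minimum at the reactant end of the path at ωB97M-V/def2-TZVP//B3LYP-D3(BJ)/def2-SVP in the gas phase came out 30.4 kcal/mol too low. The two ends of the path come next, with a reaction energy in electronic energy between the minima at the two ends of the path at ωB97M-V/def2-TZVP//B3LYP-D3(BJ)/def2-SVP in the gas phase that comes to 11.7 kcal/mol.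

Now I walk through the bonds. I take the cut bond. The path opens with a C3-C9 distance of 1.54 Å at the reactant end of the path and arrives at a C3-C9 distance of 2.56 Å at the transition state. The hydrogen's old bond opens with an N4-H4 distance of 1.02 Å at the reactant end of the path and arrives at an N4-H4 distance of 1.13 Å at the transition state.

I turn to the bonds being made. The ring bond has its target in a C9-N1 distance of 1.47 Å at the product end of the path. The calculation has a C9-N1 distance of 2.11 Å at the transition state. The forecast of 2.10 Å for C9-N1 came out 0.01 Å too short, which counts as a hit. Then the hydrogen's landing site. Its target is an O7-H4 distance of 0.99 Å at the product end of the path. The optimised structure holds an O7-H4 distance of 1.39 Å at the transition state. The forecast of 1.25 Å for O7-H4 came out 0.14 Å too short.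

I want bond orders now. Charges are IAO charges and bond orders are Wiberg bond orders in the IAO basis, at B3LYP-D3(BJ)/def2-SVP. The two bonds that change order carry a C3-N4 bond order of 1.60 at the transition state and an N1-O7 bond order of 1.37. I check the charges where the hydrogen leaves and lands. N4 carries -0.55 e on N4 at the reactant end of the path, then -0.37 e on N4 at the transition state. O7 carries -0.24 e on O7 at the reactant end of the path, then -0.44 e on O7 at the transition state.

How does the path run? Along the path the bonds change in one stage. Along the path C3-C9 changes before C9-N1. Along the path N4-H4 and O7-H4 change together.

How far has each bond come? C3-C9 has covered 78% of the way to its product bond order at the transition state, and C9-N1 has covered 54% of the way to its product bond order. N4-H4 has covered 36% of the way to its product bond order, and O7-H4 has covered 34% of the way to its product bond order. By this measure, the guess that the hydrogen transfer would be advanced while C9-N1 lagged does not hold. On average the four forming and breaking bonds stand at 51% of their change in bond order. The blind forecast that the transition state would be central holds: the transition state is central.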